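Which bonds have to be made and which broken, label by label, in `[CH2:6]=[O+:4][O-:7].O=C(C1CC1)[CH:1]=[CH2:9]>>O=C(C1CC1)[C@@H:1]1[O:7][O:4][CH2:6][CH2:9]1`? The step drawn here, read from left to right, is a 1,3-dipolar cycloaddition of a carbonyl oxide to an alkene. Two bonds form, C6-C9 and O7-C1. What has to break? No pair of bonded atoms comes apart here. C6-O4 drops to a single bond, and C9-C1 drops to a single bond.

Now look at the molecules, and take the left side to begin with. You have the carbonyl oxide `[CH2:6]=[O+:4][O-:7]`, a chain of three heavy atoms: the methylene carbon C6 is double-bonded to O4, and O4 is joined to O7. Where are the charges? As drawn, O4 carries the formal positive charge and O7 the formal negative one. Beside it stands the alkene `[CH2:9]=[CH:1]C(=O)C1CC1`, a vinyl ketone. What sits at its reacting atoms? C9 is a methylene end. C1 carries the ketone carbonyl group, and a cyclopropyl group stands on that carbonyl carbon.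

On the right you find one molecule, `O=C(C1CC1)[C@H:1]1[CH2:9][CH2:6][O:4][O:7]1`. It holds a new ring of five atoms, two of them oxygens bonded to each other, and it is drawn with no formal charges. What does the drawing add at C1? It gives C1 a defined configuration in the product.

For both reaction energies the reactant side's energy is taken off the product side's: a difference between the separate, relaxed molecules of the two sides; a single level serves throughout, B3LYP-D3(BJ)/def2-SVP in the gas phase, for geometries and harmonic frequencies too; throughout this class two molecules become one. In electronic energy the reaction energy is -68.0 kcal/mol, with zero-point energy -62.8 kcal/mol: this step's correction comes to +5.2 kcal/mol. The correction is a change in zero-point energy, the energy that every vibration keeps even at absolute zero: two molecules end as one, so free motion has turned into further vibrations, and the product side holds more zero-point energy. Whatever the class, over 22,029 computed steps in which two molecules become one, the largest with 28 non-hydrogen atoms, the corrections have their median at +4.5 kcal/mol; +3.4 kcal/mol to +5.6 kcal/mol holds four in five; without a class to go by, the estimate is the electronic reaction energy plus 4.5 kcal/mol, give or take 1.1 kcal/mol. That count is mostly of cycloadditions, though, and a whole class of any kind can lie outside its margin. Set apart as this class, 241 counted steps show a median correction of +5.1 kcal/mol, with +4.5 kcal/mol to +5.5 kcal/mol for four in five; this step lies inside that range. The class's rule gives a further step's reaction energy with zero-point energy as its electronic reaction energy plus 5.1 kcal/mol, give or take 0.6 kcal/mol, that range's farthest reach from its median; what the margin covers is the correction's spread, not the error of a reaction energy. This step by the coarser rule: -63.5 kcal/mol, against -62.8 kcal/mol from the calculation, a gap of 0.7 kcal/mol, inside that rule's margin of 1.1 kcal/mol. With the class's median instead, -68.0 kcal/mol plus 5.1 kcal/mol makes -62.9 kcal/mol, 0.1 kcal/mol away from the computed -62.8 kcal/mol, inside the class's margin of 0.6 kcal/mol; the nearer estimate is the class's.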